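`CC(=O)N[c:3]1o[cH:6][cH:5][cH:8]1.N#C/[CH:7]=[CH:1]\C#N`

Student: If a paper quotes one barrier for this cycloaddition, how far does that number depend on the level named beside it?

Tutor: Begin with the bonds. Two new bonds have to be made: C3-C7 forms, and C6-C1 forms. Nothing is broken outright. The changes that go with them can be read off the drawn structures. C3-C8 drops to a single bond, C5-C6 drops to a single bond, and C7-C1 drops to a single bond. Between them, C8-C5 rises to a double bond.

Now the molecules. The furan `CC(=O)N[c:3]1o[cH:6][cH:5][cH:8]1` carries its acetamido group on C3, next to the ring oxygen, and C6 is the carbon on the other side of that oxygen. The alkene `N#C/[CH:7]=[CH:1]\C#N` has a cyano group on each of C7 and C1. In the product `CC(=O)N[C@@:3]12O[C@@H:6]([CH:5]=[CH:8]1)[C@@H:1](C#N)[C@H:7]2C#N` the oxygen bridges C3 and C6. At the saddle point the reacting atoms form a ring of six atoms, and its shape is endo.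

The saddle point and the minima on both sides were optimised at B3LYP-D3(BJ)/def2-SVP. Every other level is a single point on those same geometries. What does each give for the barrier, and what for the reaction energy?

A convention comes before any energy: barriers are counted from the separated molecules; unless something else is named they are given in electronic energy, in the gas phase, at B3LYP-D3(BJ)/def2-SVP. For this addition the optimisation's own level yields an 11.6 kcal/mol barrier in electronic energy above the separated molecules at B3LYP-D3(BJ)/def2-SVP in the gas phase. Beside it stands a reaction energy in electronic energy between the separate, relaxed molecules of the two sides at B3LYP-D3(BJ)/def2-SVP in the gas phase that comes to -10.0 kcal/mol.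

Take next the level that keeps the name of the method and changes the basis set. There the climb comes out as a 10.5 kcal/mol barrier in electronic energy above the separated molecules at B3LYP-D3(BJ)/6-31G(d)//B3LYP-D3(BJ)/def2-SVP in the gas phase. As a shift, set against B3LYP-D3(BJ)/def2-SVP, B3LYP-D3(BJ)/6-31G(d)//B3LYP-D3(BJ)/def2-SVP lowers the barrier, counted from the separated molecules, by 1.1 kcal/mol, both in electronic energy in the gas phase. For the two sides of the step, it leads to a reaction energy in electronic energy between the separate, relaxed molecules of the two sides at B3LYP-D3(BJ)/6-31G(d)//B3LYP-D3(BJ)/def2-SVP in the gas phase that comes to -11.9 kcal/mol.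

Then comes a level that differs in both parts of its name. Its single points return a 9.8 kcal/mol barrier in electronic energy above the separated molecules at PBE0-D3(BJ)/def2-TZVP//B3LYP-D3(BJ)/def2-SVP in the gas phase. Held against the starting value, set against B3LYP-D3(BJ)/def2-SVP, PBE0-D3(BJ)/def2-TZVP//B3LYP-D3(BJ)/def2-SVP lowers the barrier, counted from the separated molecules, by 1.8 kcal/mol, both in electronic energy in the gas phase. The product side is reached with a reaction energy in electronic energy between the separate, relaxed molecules of the two sides at PBE0-D3(BJ)/def2-TZVP//B3LYP-D3(BJ)/def2-SVP in the gas phase that comes to -15.9 kcal/mol.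

One level remains, with the basis set of the optimisation. The energies there amount to a 12.3 kcal/mol barrier in electronic energy above the separated molecules at ωB97X-D/def2-SVP//B3LYP-D3(BJ)/def2-SVP in the gas phase. Its companion is a reaction energy in electronic energy between the separate, relaxed molecules of the two sides at ωB97X-D/def2-SVP//B3LYP-D3(BJ)/def2-SVP in the gas phase that comes to -17.1 kcal/mol. For the shift, set against B3LYP-D3(BJ)/def2-SVP, ωB97X-D/def2-SVP//B3LYP-D3(BJ)/def2-SVP moves the barrier, counted from the separated molecules, by 0.7 kcal/mol, which counts as about the same, both in electronic energy in the gas phase.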